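`C[C:4](=[O:9])[C@@H:7](C1OCCO1)[SiH3:3]>>C/[C:4]([O:9][SiH3:3])=[CH:7]\C1OCCO1`

`C[C:4](=[O:9])[C@@H:7](c1ccncc1)[SiH3:3]>>C/[C:4]([O:9][SiH3:3])=[CH:7]\c1ccncc1`

Read from left to right, both reactions drawn here are of one class: each is a 1,3-shift of a silyl group from carbon to oxygen.

In both reactions the reacting frame is the same: C4 is a carbonyl carbon that bears a methyl group and is double-bonded to O9, and its neighbour C7 carries one hydrogen and the silyl group, whose silicon is Si3. In each member the new bond Si3-O9 forms and Si3-C7 breaks. In the same step C7-C4 rises to a double bond and C4-O9 drops to a single bond. The one group changed from member to member stands directly on C7, an atom at which a bond breaks. In the 1,3-dioxolan-2-yl member that group is a saturated five-membered ring of three carbons and two oxygens, attached through the carbon that lies between the two oxygens. In the 4-pyridyl member it is a six-membered ring of five carbons and one nitrogen, attached through the carbon opposite the nitrogen. Neither ring takes part in a bond change as drawn. The product of each member is a silyl enol ether: O9 carries the silyl group and remains bonded to C4, which keeps its methyl group, and C7 keeps its hydrogen and its ring.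

The level and the medium stay the same throughout: B3LYP-D3(BJ)/def2-SVP, in the gas phase; the two barriers have the same kind of zero: the reactant at its lowest located minimum; a gap is called only where it is larger than 1.0 kcal/mol; each structure is optimised at B3LYP-D3(BJ)/def2-SVP, and the harmonic frequencies are computed on it at the same level; the free energies are for 298.15 K, each molecule taken as an ideal gas at 1 atm. In electronic energy one finds a barrier of 30.6 kcal/mol for the 1,3-dioxolan-2-yl member and of 26.4 kcal/mol for the 4-pyridyl member: the two lie 4.2 kcal/mol apart, and the 4-pyridyl member has the lower barrier. The 1,3-dioxolan-2-yl member comes to a barrier of 30.8 kcal/mol in free energy, the 4-pyridyl member to one of 27.1 kcal/mol: the 4-pyridyl member has the lower barrier, by 3.7 kcal/mol. The change from electronic energy to free energy moves the 1,3-dioxolan-2-yl member's barrier by +0.2 kcal/mol and the 4-pyridyl member's by +0.7 kcal/mol; the gap, the 4-pyridyl member's barrier less the 1,3-dioxolan-2-yl member's, goes from -4.2 kcal/mol to -3.7 kcal/mol: a move of 0.5 kcal/mol. Over 196 counted pairs, made of 185 reactions of this class, by size, the median move is 0.4 kcal/mol for a barrier and 0.5 kcal/mol for a gap, and eight gaps of ten move by 0.9 kcal/mol or less; the order that is called in electronic energy, in 127 pairs, stands in free energy in 105, is turned round in none and is too close to call in 22; the count takes in this pair too. Should a further pair of this class come up, what the gap is in electronic energy serves as the estimate in free energy, and eight of ten stay within 0.9 kcal/mol of that; a barrier's own median move, 0.4 kcal/mol, does not exceed a gap's 0.5 kcal/mol; these numbers leave aside how near the harmonic treatment comes to the truth. The gap of this pair moves by 0.5 kcal/mol, which lies within the 0.9 kcal/mol that covers eight cases of ten; the order of the two holds, with the 4-pyridyl member the lower in electronic energy as in free energy.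

How often such an estimate holds was counted on some computed cases of the class; for further cases it may hold less often.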